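The forecaster sees one drawing: `Cl[C:9]1=[CH:3][CH:5]=[CH:2]C1.O=[N+]([O-])[C:8]#[C:1]C(F)(F)F>>O=[N+]([O-])[C:8]1=[C:1](C(F)(F)F)[C@H:2]2C[C@:9]1(Cl)[CH:3]=[CH:5]2`. At a glance the forecaster judged the alkyne strongly electron-poor.

As drawn, from left to right, this step is a Diels-Alder reaction with an alkyne as the dienophile.

Partner A is `Cl[C:9]1=[CH:3][CH:5]=[CH:2]C1`, which bears C2, C3, C5 and C9, and partner B is `O=[N+]([O-])[C:8]#[C:1]C(F)(F)F`, which bears C1 and C8.

I read the drawing before anything else. C9 carries the chlorine. C8 carries the nitro group, and C1 carries the trifluoromethyl group. Partner A has a five-membered ring, with one methylene carbon joining C2 and C9. Two bonds must form: C9-C8 and C2-C1. C3-C5 rises to a double bond. C9-C3 and C5-C2 each drop to a single bond. C8-C1 goes from triple to double. The new six-membered ring runs through C9, C8, C1, C2, C5 and C3. The methylene carbon stays as a bridge between C2 and C9. That fixes the drawing.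

Now I follow the forecaster through three guesses: the barrier, the two lengths, the position of the transition state.

The barrier comes next. The forecaster reasoned that this alkyne and a diene ring locked in its reactive shape should ease the barrier. It thought the trifluoromethyl group would add to the barrier again. The forecaster reasoned that entropy had to be counted as well and then guessed one firm figure for the free-energy barrier.

Then the lengths. The forecaster expected the two new bonds to differ. It mistook C8 for the electrophilic end, which in this nitroalkyne is C1, reasoning that the nitro group should pull electron density from C8, so that C9-C8 should be the shorter forming bond. The forecaster argued that the lone pair of the chlorine on C9 should push the same way, which is probably mistaken, as such donation makes the far end of the diene, C2, the more nucleophilic one. C2-C1 was expected to trail because, on that mistaken view of the alkyne, C1 should be less electrophilic. The forecaster guessed one length for each bond.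

Then the position. The forecaster pictured both bonds still above their final lengths and the framework only partly bent. It concluded that the transition state should be central.

That closes the forecast. I turn to the calculation and take its answers one at a time.

Energies need a convention. Unless something else is named, barriers are counted from the separated molecules and given in free energy (low modes after Grimme, 1 M), in the gas phase, at ωB97X-D/def2-TZVP//B3LYP-D3(BJ)/def2-SVP.

The barrier goes first. In the calculation, with the saddle point and the minima on both sides kept as optimised at B3LYP-D3(BJ)/def2-SVP, the barrier in free energy (low modes after Grimme, 1 M) above the separated molecules in the gas phase comes to 11.6 kcal/mol at B3LYP-D3(BJ)/def2-SVP, 21.6 kcal/mol at B3LYP/6-31G(d), 11.4 kcal/mol at B3LYP-D3(BJ)/6-31G(d), 17.8 kcal/mol at ωB97M-V/def2-TZVP and 20.4 kcal/mol at ωB97X-D/def2-TZVP. The blind forecast of 23.0 kcal/mol for the barrier in free energy (low modes after Grimme, 1 M) above the separated molecules at ωB97X-D/def2-TZVP//B3LYP-D3(BJ)/def2-SVP in the gas phase came out 2.6 kcal/mol too high.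

I note that and go on to the whole step. The step carries a reaction energy of -34.9 kcal/mol between the separate, relaxed molecules of the two sides, in free energy (low modes after Grimme, 1 M) at ωB97X-D/def2-TZVP//B3LYP-D3(BJ)/def2-SVP in the gas phase.

Now the orbitals. I write down the HOMO of partner A at -6.0 eV at B3LYP-D3(BJ)/def2-SVP and the LUMO of partner B at -3.7 eV at B3LYP-D3(BJ)/def2-SVP. The gap from the HOMO of partner A to the LUMO of partner B at B3LYP-D3(BJ)/def2-SVP, 2.3 eV, is smaller than the gap from the HOMO of partner B to the LUMO of partner A at B3LYP-D3(BJ)/def2-SVP, 8.0 eV.

Next comes the price of reaching the saddle point. The electronic distortion energy of partner B at B3LYP-D3(BJ)/def2-SVP in the gas phase, 10.7 kcal/mol, is larger than that of partner A, 9.6 kcal/mol. Beside these stands an electronic interaction energy of -22.1 kcal/mol between the two distorted partners at the transition state at B3LYP-D3(BJ)/def2-SVP in the gas phase.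

Now the geometry. The saddle point has a single imaginary frequency of 281i cm-1. The path has a single stage. The reacting atoms there form a ring of six atoms.

I take the chlorine end. The optimised structure has C9-C8 at 2.57 Å at the transition state. The forecast of 2.15 Å for C9-C8 came out 0.42 Å too short.

Now the trifluoromethyl end. Here the structure shows C2-C1 at 2.13 Å. The forecast of 2.40 Å for C2-C1 came out 0.27 Å too long.

For scale I look at the product, with C9-C8 at 1.54 Å at the product end of the path and C2-C1 at 1.54 Å.

Lengths alone will stop here. I need bond orders. By bond order is meant the Wiberg bond order in the IAO basis, at B3LYP-D3(BJ)/def2-SVP.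

Back at the saddle point, I read C9-C8 with a bond order of 0.15 at the transition state and C2-C1 with a bond order of 0.34. The old diene ring answers with C3-C5 with a bond order of 1.34, C9-C3 with a bond order of 1.51 and C5-C2 with a bond order of 1.44. The alkyne carbons have C8-C1 with a bond order of 2.36.

One question remains: how far have the new bonds come? C9-C8 stands at 15% of its change in bond order, and C2-C1 stands at 35% of its change in bond order. On average the two forming bonds stand at 25% of their change in bond order. The blind forecast that the transition state would be central does not hold: the transition state is early.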